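`C=C/[CH:7]=[N+:5](/C)[O-:2].FC(F)[C:3]#[CH:9]`

Start with the left-hand side. C7 carries a vinyl group and a hydrogen, and it is joined to N5. N5 bears a methyl group and O2, with a formal positive charge on N5 and a formal negative charge on O2. In the other partner, C3 and C9 are the two ends of a triple bond: C3 carries a difluoromethyl group and C9 carries a hydrogen.

The reaction as drawn is `C=C/[CH:7]=[N+:5](/C)[O-:2].FC(F)[C:3]#[CH:9]>>C=C[C@@H:7]1[N:5](C)[O:2][C:3](C(F)F)=[CH:9]1`.

As drawn, from left to right, this step is a 1,3-dipolar cycloaddition of a nitrone to an alkyne.

Two bonds form, C7-C9 and O2-C3. The ring drawn in the product has five members. Walking round it, one goes from C7 to N5, from N5 to O2, from O2 to C3, from C3 to C9 and from C9 back to C7. C7-N5 drops to a single bond, and C9-C3 is drawn as a double bond in the product. Both formal charges are gone from the product as drawn. C7 now has four neighbours: the vinyl group, its hydrogen, N5 and C9. C3 keeps the difluoromethyl group, and C9 keeps its hydrogen.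

Two conventions apply to all that comes next. What follows is electronic energy at B3LYP-D3(BJ)/def2-SVP in the gas phase wherever nothing else is named, with each barrier counted from the complex of the two partners. Likewise, by bond order is meant the Wiberg bond order in the IAO basis.

The atoms to look at are those that must become bonded. How far apart do C7 and C9 stand, and O2 and C3? At 2% of the stretch of the path in which the bonds change the electronic energy at B3LYP-D3(BJ)/def2-SVP in the gas phase is 6.8 kcal/mol above the complex of the two partners, with C7-C9 at 2.69 Å (bond order 0.05), O2-C3 at 2.45 Å (0.07).

C7 and C9 still have to become bonded, and so do O2 and C3. Where does the transition state lie? The transition state lies at 43% of the stretch of the path in which the bonds change.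

The height of that point is the next thing to settle. How high does it stand? The climb comes out as a barrier of 16.8 kcal/mol in electronic energy above the complex of the two partners at B3LYP-D3(BJ)/def2-SVP in the gas phase, and beside it stands a barrier of 17.7 kcal/mol in electronic energy above the complex of the two partners at ωB97M-V/def2-TZVP//B3LYP-D3(BJ)/def2-SVP in the gas phase. The path has a single stage.

N5 sits between C7 and O2, the two atoms that each gain a new partner. How far have the bond changes come at the transition state? Judged by how far the bond changes have come at the transition state, 33% on average (under 40% early, over 60% late), the transition state is early; the per cent of the stretch says where it lies on the way, which is another measure.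

The two bonds to watch are still C7-C9 and O2-C3. At 49% of the stretch of the path in which the bonds change the electronic energy at B3LYP-D3(BJ)/def2-SVP in the gas phase is 16.2 kcal/mol above the complex of the two partners, with C7-C9 at 2.12 Å (bond order 0.43), O2-C3 at 1.97 Å (0.42). At 49% of that stretch the path is not yet at its end: the energy there lies 52.0 kcal/mol above the minimum at the product end of the path. The step has a reaction energy of -35.8 kcal/mol in electronic energy between the minima at the two ends of the path at B3LYP-D3(BJ)/def2-SVP in the gas phase.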